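Let's start at the reactant end of the path, where every bond still stands as drawn. You have two molecules in front of you, and the step they take is this: `O=c1o[cH:6][cH:2][cH:7][cH:8]1.O=[N+]([O-])[CH:5]=[CH2:4]>>O=C1O[C@@H:6]2[CH:2]=[CH:7][C@H:8]1[CH2:4][C@@H:5]2[N+](=O)[O-]`. As drawn, from left to right, this step is a Diels-Alder reaction of a 2-pyrone with an alkene.

Read the structures with me. `O=c1o[cH:6][cH:2][cH:7][cH:8]1` is a six-membered ring that holds one oxygen atom, with a carbonyl group right beside that oxygen. Count the carbons of the ring and you find five, with the oxygen as the sixth member. Walk round the ring from the oxygen and you pass C6, C2, C7 and C8, and from C8 you arrive back at the carbonyl carbon. The other molecule, `O=[N+]([O-])[CH:5]=[CH2:4]`, has two carbons: C5 carries the nitro group and C4 is the methylene end.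

Now look at the other side of the arrow, `O=C1O[C@@H:6]2[CH:2]=[CH:7][C@H:8]1[CH2:4][C@@H:5]2[N+](=O)[O-]`. C8 is joined to C4 and C6 is joined to C5, so two bonds form, C8-C4 and C6-C5. C4-C5 drops to a single bond. C7-C2 rises to a double bond, while C8-C7 and C2-C6 each drop to a single bond. The carbonyl carbon and the ring oxygen stay in place and now bridge C8 and C6. Keep your eye on those two new bonds, C8-C4 and C6-C5, as you walk along the path.

Before you set out, two conventions. The level is B3LYP-D3(BJ)/def2-SVP in the gas phase, the energies are given in electronic energy and a barrier is counted from the complex of the two partners, unless something else is named. The bond orders are of Wiberg's kind, in the IAO basis. The path runs in one stage.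

Look across the gaps between C8 and C4 and between C6 and C5. Once 1% of the stretch of the path in which the bonds change lies behind, the electronic energy at B3LYP-D3(BJ)/def2-SVP in the gas phase has come to 10.0 kcal/mol above the complex of the two partners; C8-C4 measures 2.65 Å (bond order 0.06), C6-C5 measures 2.76 Å (0.04).

Where does the transition state lie? The transition state is reached at 49% of the stretch of the path in which the bonds change. Check the same two atom pairs there, C8 with C4 and C6 with C5. Once 49% of the stretch of the path in which the bonds change lies behind, the electronic energy at B3LYP-D3(BJ)/def2-SVP in the gas phase has come to 23.0 kcal/mol above the complex of the two partners; C8-C4 measures 2.12 Å (bond order 0.44), C6-C5 measures 2.28 Å (0.32).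

How high is the barrier? The climb comes out as a barrier of 23.0 kcal/mol in electronic energy above the complex of the two partners at B3LYP-D3(BJ)/def2-SVP in the gas phase. Beside it stands a barrier of 25.6 kcal/mol in electronic energy above the complex of the two partners at ωB97M-V/def2-TZVP//B3LYP-D3(BJ)/def2-SVP in the gas phase.

And how far have the forming bonds come at that point, is it early or late? At the transition state the two forming bonds stand, on average, at 39% of their change in bond order; under 40% counts as early and over 60% as late, so it is early; the per cent of the stretch measures something else, the place on the way.

The point at 49% of the stretch of the path in which the bonds change is not the path's end: its energy stands 41.0 kcal/mol above the minimum at the product end of the path. The calculation gives a -18.0 kcal/mol reaction energy in electronic energy between the minima at the two ends of the path at B3LYP-D3(BJ)/def2-SVP in the gas phase.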